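`COC(=O)[C:5]1=[C:10](OC)[N:2](C)[C:9](=[O:1])[C:7]1=[O:6]>>COC(=O)[C:5](/[C:10](OC)=[N:2]/C)=[C:7]=[O:6].[C-:9]#[O+:1]`

`COC(=O)[C:5]1=[C:10](C(F)(F)F)[N:2](C)[C:9](=[O:1])[C:7]1=O>>COC(=O)[C:5](/[C:10](C(F)(F)F)=[N:2]/C)=[C:7]=O.[C-:9]#[O+:1]`

The two reactions drawn here belong to one class: read from left to right, each is a loss of carbon monoxide from a pyrrole-2,3-dione to an imidoylketene.

One group is swapped between these two structures: the methoxy member has a methoxy group on C10, and the trifluoromethyl member has a trifluoromethyl group on that same carbon. The rest of the drawing is identical. Each starting material is a five-membered ring holding one nitrogen. Going round it, the ring atoms are C5, C10, N2, C9 and C7. A double bond joins C5 and C10, C5 carries a methyl ester, and N2 carries a methyl group. C9 is the amide carbonyl carbon, with O1 on it, and C7 is the ketone carbonyl carbon beside it.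

Two bonds break in each reaction, N2-C9 and C9-C7, and no bond forms between atoms that were apart. C9 and O1 leave as carbon monoxide, the second product, with C9-O1 rising to a triple bond. The ring opens into a chain: N2-C10 rises to a double bond, C5-C10 drops to a single bond, and C7-C5 rises to a double bond. That chain is the imidoylketene, with the ketene carbon C7 and the ester both on C5. The swapped group stays on C10. C10 is in neither broken bond, and it stands directly next to N2, which loses its bond to C9.

Two barriers that lie 1.0 kcal/mol or less apart count as too close to call; a barrier means, for both members, the height above the reactant at its lowest located minimum; all barriers here are electronic energies from one level, B3LYP-D3(BJ)/def2-SVP; no structure is optimised anew in the solvent model: the geometries are the gas-phase ones.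

The methoxy member comes to a barrier of 46.6 kcal/mol in the gas phase, the trifluoromethyl member to one of 43.3 kcal/mol; between the two lies a gap of 3.3 kcal/mol, the trifluoromethyl member being the lower.

The methoxy member's barrier stands at 52.5 kcal/mol and the trifluoromethyl member's at 47.0 kcal/mol in a conductor-like polarizable continuum model of acetonitrile: the two lie 5.5 kcal/mol apart, and the trifluoromethyl member has the lower barrier.

Between the gas phase and the conductor-like model of acetonitrile the two barriers move by +5.9 kcal/mol (the methoxy member) and +3.7 kcal/mol (the trifluoromethyl member); taken as the trifluoromethyl member's barrier less the methoxy member's, the gap is -3.3 kcal/mol in the gas phase and -5.5 kcal/mol in the conductor-like model of acetonitrile, a move of 2.2 kcal/mol.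

Across 202 counted pairs of 139 reactions in this class, the median size of a barrier's move is 5.0 kcal/mol, that of a gap's move 0.7 kcal/mol; 1.6 kcal/mol or less holds for eight of ten gaps; 139 of the pairs have a gap that is called in the gas phase: in the conductor-like model of acetonitrile the order is kept in 125 of these, turned round in none and too close to call in 14; this pair is among those counted.

When a further pair of the class is taken up, the estimate of the gap in the conductor-like model of acetonitrile is the gap in the gas phase, to within 1.6 kcal/mol in eight cases of ten; a single barrier is another matter: its median move, 5.0 kcal/mol, is at least twice the gap's, 0.7 kcal/mol; these numbers are on the change of medium alone, not on how true the continuum model is.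

For this pair the gap's move is 2.2 kcal/mol: beyond the 1.6 kcal/mol of eight in ten; the trifluoromethyl member has the lower barrier in the gas phase and in the conductor-like model of acetonitrile alike: the order holds.

How often such an estimate holds was counted on some computed cases of the class; for further cases it may hold less often.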